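The reactant `C[C:8]1=[C:2](c2cccc([N+](=O)[O-])c2)[CH2:3][S:1](=O)(=O)[CH2:5]1` is a five-membered ring of four carbons and one sulfur. Sulfur S1 carries two oxygens and is bonded to two methylene carbons, C3 and C5. The remaining two ring atoms, C2 and C8, share the ring's double bond. C2 carries a phenyl ring with a nitro group at its meta position, and C8 carries a methyl group. C3 is bonded to C2, and C5 to C8. The two sides of the ring therefore differ as drawn: C3-S1 lies on the side of the nitrophenyl group, and C5-S1 on the side of the methyl group.

The products are the diene `[CH2:5]=[C:8](C)[C:2](=[CH2:3])c1cccc([N+](=O)[O-])c1` and sulfur dioxide, `O=[S:1]=O`. Comparing the two ends, C3-S1 breaks and C5-S1 breaks, so the ring opens and S1 leaves with its two oxygens. No bond forms between atoms that were apart in the reactant. C3-C2 rises to a double bond, C8-C5 rises to a double bond, and C2-C8 drops to a single bond. In the diene, C2 keeps the nitrophenyl group, C8 keeps the methyl group, and C3 and C5 are the methylene ends.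

Several matters remain open once the structures have been read. Where along the path does the transition state lie, and how high is it? Do the two carbon-sulfur bonds change together or one after the other? Does the path run in one stage or in more?

Answering these requires energies and bond orders. For everything below, the level is B3LYP-D3(BJ)/def2-SVP in the gas phase and the energies are given in electronic energy, unless something else is named; a barrier is counted from the minimum at the reactant end of the path. By bond order is meant the Wiberg bond order in the IAO basis, by charge the IAO charge.

Following the reaction from the reactant end, attention belongs on S1 and its two carbon neighbours. In the calculation, 50% into the stretch of the path in which the bonds change, the electronic energy at B3LYP-D3(BJ)/def2-SVP in the gas phase stands at 20.2 kcal/mol above the minimum at the reactant end of the path; C3-S1 is 2.38 Å long (bond order 0.33), C5-S1 is 2.14 Å long (0.46).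

Where, then, is the saddle point itself? The transition state lies at 53% of the stretch of the path in which the bonds change, and judged by how far the bond changes have come, the transition state is central.

The next matter is its height. The calculation finds a barrier of 20.3 kcal/mol in electronic energy above the minimum at the reactant end of the path at B3LYP-D3(BJ)/def2-SVP in the gas phase. Beside it stands a barrier of 34.8 kcal/mol in electronic energy above the minimum at the reactant end of the path at ωB97M-V/def2-TZVP//B3LYP-D3(BJ)/def2-SVP in the gas phase.

The sequence of the two carbon-sulfur bonds comes next. C3-S1 reaches half of its change at 45% of the stretch of the path in which the bonds change, and C5-S1 reaches half of its change at 55% of that stretch.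

Does any intermediate station interrupt the way between the two ends? The path has a single stage.

What remains is the product end of the stretch, where the parts to look at are the sulfur dioxide unit and the carbon chain of the diene, with the two bonds that joined them now essentially broken. On the computed path, 98% into the stretch of the path in which the bonds change, the electronic energy at B3LYP-D3(BJ)/def2-SVP in the gas phase stands at 9.7 kcal/mol above the minimum at the reactant end of the path; C3-S1 is 2.85 Å long (bond order 0.05), C5-S1 is 2.69 Å long (0.10).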